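Two carbonyl groups stand side by side in `[H]/N=C(/N)[C:5](=O)[C:9](=[O:6])[NH:7]N`, joined by the single bond C5-C9. C5 bears its own oxygen and the central carbon of an amidine group, which holds one imine nitrogen and one amino nitrogen. C9 bears O6 and N7. N7 is the inner nitrogen of a hydrazide end: it carries one hydrogen and a terminal amino group. The step as drawn is `[H]/N=C(/N)[C:5](=O)[C:9](=[O:6])[NH:7]N>>[O+:6]#[C-:9].[H]/N=C(/N)[C:5](=O)[NH:7]N`. What is called its class here: steps of two public data sets, computed anew, whose bonds form, break and change in order between the same elements and in the same pattern as this one's.

The starting molecule is neutral and open-chain, with no ring as drawn, and C9 sits between C5 and N7. Two bonds break, C5-C9 and N7-C9, and these are the two links that hold C9 in the chain. One bond forms, N7-C5, between the two atoms that flanked C9. C9-O6 rises to a triple bond. At the saddle point three of the four labelled atoms form a ring, and a bond that changes lies outside it. No hydrogen changes place in this step as drawn: the hydrogen on N7 stays there, and the amidine group, the oxygen on C5 and the terminal amino group take no part in the bond changes. Two molecules come out. One is `[C-:9]#[O+:6]`, carbon monoxide, in which O6 is the one neighbour of C9, with a formal negative charge on C9 and a formal positive charge on O6. The other is `[H]/N=C(/N)[C:5](=O)[NH:7]N`, whose new link is N7-C5: C5 now bears N7 in place of C9.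

The geometries come from B3LYP-D3(BJ)/def2-SVP; the barriers, electronic energies in the gas phase, count from the minimum at the reactant end of the path. -0.1 kcal/mol: by so much this step's barrier moves from M06-2X/def2-TZVP, 59.9 kcal/mol, to ωB97M-V/def2-TZVP, 59.8 kcal/mol. Of its class 58 steps are computed alike: for them that move has a median of +0.1 kcal/mol, and eight of ten lie between -0.9 kcal/mol and +0.8 kcal/mol: this step lies inside that span. A small median move, +0.1 kcal/mol: what counts on a next step of this class computed alike is the allowance, 1.0 kcal/mol around the barrier at M06-2X/def2-TZVP with the median added: it held in eight of ten or more of these steps. This step's own sum, 60.0 kcal/mol, misses its barrier at ωB97M-V/def2-TZVP by 0.2 kcal/mol: within the allowance; without the median added the miss is 0.1 kcal/mol; this step is one of the 58 steps counted.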